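`C[CH2:8][OH:7].FC(F)(F)[C:4](c1ccoc1)=[O:6]>>C[CH:8]=[O:7].FC(F)(F)[C@H:4](c1ccoc1)[OH:6]`

`C[CH2:8][OH:7].FC(F)(F)[C:4](C1OCCO1)=[O:6]>>C[CH:8]=[O:7].FC(F)(F)[C@H:4](C1OCCO1)[OH:6]`

The pair shown is made of two reactions of a single class: from left to right as drawn, an uncatalysed transfer of two hydrogens from an alcohol to a carbonyl group each time.

Both reactions have ethanol on the left-hand side and acetaldehyde on the right-hand side. Its partner on the left-hand side is a trifluoromethyl ketone, with C4 as the carbonyl carbon and O6 as the carbonyl oxygen. On the right-hand side that partner has become an alcohol, and C4 now carries a hydrogen and a hydroxyl group. The right-hand side has two bonds that the left-hand side does not: H8-C4 and H7-O6. Two bonds are gone: H8-C8 and O7-H7. C8-O7 rises to a double bond, and C4-O6 drops to a single bond. The one group that is changed is the ring substituent. The 3-furyl member carries a furan ring: five ring atoms, one of them oxygen, joined through a ring carbon that has no bond to that oxygen. The 1,3-dioxolan-2-yl member carries a saturated five-membered ring with two oxygens, joined through the ring carbon bonded to both of them. On both sides of each reaction, this group sits directly on C4, an atom whose bonds change.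

The same structures, those optimised in the gas phase, are used in both media; the reaction energies compared are electronic ones, from the single level B3LYP-D3(BJ)/def2-SVP; right-hand side less left-hand side, taken between the separate, relaxed molecules of the two sides: that is either member's reaction energy; which member has the lower, that is the more negative, reaction energy is said only for differences above 1.0 kcal/mol.

The 3-furyl member's reaction energy in the gas phase amounts to -0.9 kcal/mol, the 1,3-dioxolan-2-yl member's to -12.5 kcal/mol; the two differ by 11.6 kcal/mol, with the 1,3-dioxolan-2-yl member the lower.

The 3-furyl member has a reaction energy of -2.0 kcal/mol in a conductor-like polarizable continuum model of acetonitrile, the 1,3-dioxolan-2-yl member one of -14.1 kcal/mol: the 1,3-dioxolan-2-yl member is lower in reaction energy by 12.1 kcal/mol.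

The difference, the 1,3-dioxolan-2-yl member's reaction energy less the 3-furyl member's, is itself a reaction energy: that of a formal exchange, the 1,3-dioxolan-2-yl member's reaction run forwards and the 3-furyl member's run backwards.

Putting the conductor-like model of acetonitrile in place of the gas phase shifts the 3-furyl member's reaction energy by -1.1 kcal/mol and the 1,3-dioxolan-2-yl member's by -1.6 kcal/mol; the difference was -11.6 kcal/mol and becomes -12.1 kcal/mol: a change of 0.5 kcal/mol.

For this class the count runs over 242 pairs, which draw on 215 reactions: 0.5 kcal/mol is the median size of a difference's change, 0.8 kcal/mol that of a reaction energy's shift; in eight pairs out of ten the change is 1.1 kcal/mol or less; 153 pairs can be ranked in the gas phase, and in the conductor-like model of acetonitrile the ranking is unchanged in 143, reversed in none and lost, as too close, in 10; this pair is part of that count.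

If the pair is a new one of this class, the difference in the gas phase is kept as the estimate in the conductor-like model of acetonitrile, with 1.1 kcal/mol either way covering eight cases out of ten; in 143 of the 153 ranked pairs the lower member stays the same; for a single reaction energy the median shift is 0.8 kcal/mol, above the difference's 0.5 kcal/mol yet under two times that; the accuracy of the continuum model is not what these counts test.

This pair: a change of 0.5 kcal/mol in the difference, within the 1.1 kcal/mol that covers eight pairs in ten; and the 1,3-dioxolan-2-yl member keeps the lower reaction energy from the gas phase to the conductor-like model of acetonitrile.

How often such an estimate holds was counted on some computed cases of the class; for further cases it may hold less often.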